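The forecaster could see the drawn structures, the list of bonds that change, and the level and medium asked for; it could see no energy, no distance and no bond order from the calculation. The structures themselves say this much. Partner A is `[CH2:1]=[C:2]=O`, which bears C1 and C2, and partner B is `[CH2:3]=[C:9](OC)OC`, which bears C3 and C9. In the product `CO[C:9]1(OC)[CH2:1][C:2](=O)[CH2:3]1` the four labelled carbons make up a four-membered ring. C9 still carries its two methoxy groups and C2 still carries its oxygen. Two bonds have to be made between the partners: C2-C3 forms, and C1-C9 forms. Inside each partner a carbon-carbon double bond is given up: C1-C2 drops to a single bond, and C3-C9 drops to a single bond.

From this the forecaster reasoned toward a transition state. It reasoned that the two methoxy groups on C9 would push electron density onto C3. The forecaster thought that C2 would be the electrophilic site, with the neighbouring oxygen expected to take up negative charge. The contact of C3 with C2 was therefore expected to be the dominant interaction. The forecaster pictured a developing enolate on one fragment and a developing cationic centre at C9, which the methoxy groups should stabilise. The forecaster judged the two partners to be matched in polarity, so it expected a barrier below that of an unactivated alkene. From such a barrier the forecaster inferred that the saddle point should come early. C2-C3 was accordingly expected to stand above a normal single-bond length there, while C1-C9 was expected to be essentially non-bonded.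

Now the computed geometry. The saddle point is characterised by a single imaginary frequency of 198i cm-1, and of the stretching of the two forming bonds in the imaginary mode, C1-C9 makes up 92%. For the bond between the central carbon of partner A and the methylene end of partner B, the optimised structure has a C2-C3 distance of 1.62 Å at the transition state, against a C2-C3 distance of 1.53 Å at the product end of the path. The blind forecast of 2.05 Å for C2-C3 at the transition state came out 0.43 Å too long. The other ring bond comes next: the same structure shows a C1-C9 distance of 2.57 Å, and the path ends with a C1-C9 distance of 1.58 Å at the product end of the path. As to this second distance, the blind forecast of 2.75 Å for C1-C9 at the transition state came out 0.18 Å too long.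

Distances alone leave open how much bonding is present, and a convention is needed here: by bond order is meant the Wiberg bond order in the IAO basis, by charge the IAO charge, at B3LYP-D3(BJ)/def2-SVP. On that scale the saddle point carries a C2-C3 bond order of 0.80 at the transition state and a C1-C9 bond order of 0.24. Expressed as progress, C2-C3 has made 84% of its change in bond order, whereas C1-C9 has made 26% of its change in bond order. The two bonds inside the partners have answered as well, with a C1-C2 bond order of 1.37 and a C3-C9 bond order of 1.07. Electrons have moved between the molecules too: partner B has given up 0.45 e of charge at the transition state. The frontier orbitals of the separate partners give the direction of the closer pairing, for the gap from the HOMO of partner B to the LUMO of partner A at B3LYP-D3(BJ)/def2-SVP, 4.6 eV, is smaller than the gap from the HOMO of partner A to the LUMO of partner B at B3LYP-D3(BJ)/def2-SVP, 8.2 eV. Along the whole route, along the path the bonds change in one stage. The position of the saddle point is read from the mean of the forming bonds: on average the two forming bonds stand at 55% of their change in bond order at the transition state. The blind forecast that the transition state would be early does not hold: the transition state is central.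

What remains is the height of the saddle point. The convention for the energies is this: barriers are counted from the separated molecules; unless something else is named they are given in enthalpy, in the gas phase, at ωB97M-V/def2-TZVP//B3LYP-D3(BJ)/def2-SVP. The product side lies at a -23.2 kcal/mol reaction energy in enthalpy between the separate, relaxed molecules of the two sides at ωB97M-V/def2-TZVP//B3LYP-D3(BJ)/def2-SVP in the gas phase. A surrounding medium acts on the climb, since going from the gas phase to the SMD (solvation model based on density) continuum model of toluene at B3LYP-D3(BJ)/def2-SVP, in electronic energy, lowers the barrier, counted from the separated molecules, by 4.4 kcal/mol. In the other medium, going from the gas phase to the SMD (solvation model based on density) continuum model of acetonitrile at B3LYP-D3(BJ)/def2-SVP, in electronic energy, lowers the barrier, counted from the separated molecules, by 8.8 kcal/mol. Among the functionals applied to the same geometries, one finds a 12.9 kcal/mol barrier in enthalpy above the separated molecules at B3LYP-D3(BJ)/def2-SVP in the gas phase. Another functional yields a 17.6 kcal/mol barrier in enthalpy above the separated molecules at M06-2X/6-311+G(d,p)//B3LYP-D3(BJ)/def2-SVP in the gas phase. The reference treatment arrives at a 17.5 kcal/mol barrier in enthalpy above the separated molecules at ωB97M-V/def2-TZVP//B3LYP-D3(BJ)/def2-SVP in the gas phase. The blind forecast of 11.0 kcal/mol for the barrier in enthalpy above the separated molecules at ωB97M-V/def2-TZVP//B3LYP-D3(BJ)/def2-SVP in the gas phase came out 6.5 kcal/mol too low.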